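Bonds to make and break in `C/[CH:3]=[CH:2]/[C:7](=O)[CH:8]=O>>C[CH:3]([CH:8]=O)[CH:2]=[C:7]=O`: C8-C3 has to be made and C7-C8 has to be broken. Steps of two public data sets, computed anew, with the same pattern of forming, breaking and order-changing bonds between the same elements make up its class. The reactant, `C/[CH:3]=[CH:2]/[C:7](=O)[CH:8]=O`, is an open chain of five carbons. At one end a methyl group stands on C3, which carries one hydrogen and is joined by a double bond, drawn trans, to C2. C2 also carries one hydrogen and is bonded to C7. C7 is a ketone carbon, with its oxygen on a double bond. Its other neighbour is C8, an aldehyde carbon that carries one hydrogen and its own doubly bonded oxygen. The two carbonyl groups thus stand side by side, and the bond between them is the one that has to go.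

Four carbons take part: C3, C2, C7 and C8. The methyl group, both oxygens and all the hydrogens stay on the atoms that hold them, and reactant and product are isomers. C7-C8 breaks, and C8 parts from C7 as an aldehyde group, with its oxygen and hydrogen. C8-C3 forms at the far end of the old double bond. C7-C2 rises to a double bond, and C2-C3 drops to a single bond. At the saddle point the reacting atoms C3, C2, C7 and C8 form a ring of four atoms.

The product, `C[CH:3]([CH:8]=O)[CH:2]=[C:7]=O`, is a ketene: C7 now bears double bonds to C2 and to its oxygen, and C3 now bears the aldehyde group beside its methyl group and hydrogen. Barriers from the minimum at the reactant end of the path, in electronic energy, in the gas phase, on geometries optimised at B3LYP-D3(BJ)/def2-SVP. This step's barrier reads 75.1 kcal/mol at M06-2X/def2-TZVP and 74.7 kcal/mol at ωB97M-V/def2-TZVP, a move by -0.4 kcal/mol. The 808 steps of its class computed alike show +0.4 kcal/mol in the median for that change, eight of ten between -1.1 kcal/mol and +2.2 kcal/mol: this step lies inside that span. A small median move, +0.4 kcal/mol: what counts on a next step of this class computed alike is the allowance, 1.8 kcal/mol around the barrier at M06-2X/def2-TZVP with the median added: it held in eight of ten or more of these steps. On this step itself 75.1 kcal/mol with the median added gives 75.5 kcal/mol, 0.8 kcal/mol from the 74.7 kcal/mol at ωB97M-V/def2-TZVP: within that allowance; without the median added the miss is 0.4 kcal/mol; this step is itself among the 808 steps counted.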